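How high is the barrier of this step, given that one saddle point can be quoted with several different numbers?

Let us begin with the drawing: `C1CC1/[CH:2]=[CH:3]/[CH:7]=[CH2:8].N#C[C:9](C#N)=[CH2:4]>>N#C[C:9]1(C#N)[CH2:8][CH:7]=[CH:3][C@@H:2](C2CC2)[CH2:4]1`. A cyclopropyl group sits on C2 at one end of the diene, and C8 at the other end is a methylene end. In the other molecule, C9 carries two cyano groups, and C4 is a methylene end. Two bonds form, C8-C9 and C2-C4, so a six-membered ring closes. C7-C3 rises to a double bond, while C8-C7, C3-C2 and C9-C4 each drop to a single bond.

As drawn, from left to right, this step is a Diels-Alder reaction.

The forecaster reasoned that the diene was electron rich. It reasoned that the cyclopropyl group on C2 would add donor character. The forecaster expected the two cyano groups to make C4 strongly electrophilic. It concluded that such a polarized pairing should have a markedly lowered barrier. The forecaster thought that exchanging two pi bonds for two sigma bonds would be strongly downhill. It reasoned that relief of electronic repulsion in the dicyano alkene would deepen the reaction energy further.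

To attach numbers, unless the sentence names something else, read every energy as electronic energy at ωB97M-V/def2-TZVP on geometries from B3LYP-D3(BJ)/def2-SVP in the gas phase and every barrier as measured from the separated molecules. The calculation places the saddle point at a 13.5 kcal/mol barrier at ωB97M-V/def2-TZVP//B3LYP-D3(BJ)/def2-SVP in the gas phase, in electronic energy, above the separated molecules. On the height of the climb, the blind forecast of 13.0 kcal/mol for the barrier in electronic energy above the separated molecules at ωB97M-V/def2-TZVP//B3LYP-D3(BJ)/def2-SVP in the gas phase proved 0.5 kcal/mol too low, which counts as a hit.

Now we go through the kinds of energy, one at a time. Next comes a 15.2 kcal/mol barrier at ωB97M-V/def2-TZVP//B3LYP-D3(BJ)/def2-SVP in the gas phase, in electronic energy with zero-point energy, above the separated molecules. Enthalpy brings a 14.5 kcal/mol barrier at ωB97M-V/def2-TZVP//B3LYP-D3(BJ)/def2-SVP in the gas phase, in enthalpy, above the separated molecules. Moving on to free energy, the harmonic treatment gives a 28.0 kcal/mol barrier at ωB97M-V/def2-TZVP//B3LYP-D3(BJ)/def2-SVP in the gas phase, in free energy (harmonic, 1 atm), above the separated molecules. Low modes after Grimme lead to a 28.7 kcal/mol barrier at ωB97M-V/def2-TZVP//B3LYP-D3(BJ)/def2-SVP in the gas phase, in free energy (low modes after Grimme, 1 atm), above the separated molecules.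

For dissolved species, the standard state of a free energy is a reference concentration of unit molarity, in place of a reference pressure. At that standard state the harmonic treatment gives a 26.1 kcal/mol barrier at ωB97M-V/def2-TZVP//B3LYP-D3(BJ)/def2-SVP in the gas phase, in free energy (harmonic, 1 M), above the separated molecules, and low modes after Grimme give a 26.8 kcal/mol barrier at ωB97M-V/def2-TZVP//B3LYP-D3(BJ)/def2-SVP in the gas phase, in free energy (low modes after Grimme, 1 M), above the separated molecules.

So far, every barrier has been counted from the separated molecules. The two partners also form a complex, and that minimum is a second place to start counting. From there the climb comes out as a 17.0 kcal/mol barrier at ωB97M-V/def2-TZVP//B3LYP-D3(BJ)/def2-SVP in the gas phase, in electronic energy, above the complex of the two partners. In free energy, the same start yields a 21.0 kcal/mol barrier at ωB97M-V/def2-TZVP//B3LYP-D3(BJ)/def2-SVP in the gas phase, in free energy (harmonic, 1 atm), above the complex of the two partners.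

Last, let us look at where the step leads. As for the energy of the whole step, the blind forecast of -42.0 kcal/mol for the reaction energy in electronic energy between the separate, relaxed molecules of the two sides at ωB97M-V/def2-TZVP//B3LYP-D3(BJ)/def2-SVP in the gas phase proved 4.2 kcal/mol too high. The step has a reaction energy of -30.5 kcal/mol at B3LYP-D3(BJ)/def2-SVP in the gas phase, in electronic energy, between the minima at the two ends of the path. The path shows a reaction energy of -36.9 kcal/mol at ωB97M-V/def2-TZVP//B3LYP-D3(BJ)/def2-SVP in the gas phase, in electronic energy, between the minima at the two ends of the path. The molecules show a reaction energy of -46.2 kcal/mol at ωB97M-V/def2-TZVP//B3LYP-D3(BJ)/def2-SVP in the gas phase, in electronic energy, between the separate, relaxed molecules of the two sides.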